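Bonds to make and break, by atom label, starting from the drawing: `COC(=O)[C:7]1=[C:3](c2ccoc2)[N:6](C)[C:9](=[O:8])[C:10]1=[O:4]>>COC(=O)[C:7](/[C:3](c1ccoc1)=[N:6]/C)=[C:10]=[O:4].[C-:9]#[O+:8]`. As drawn, from left to right, this step is a loss of carbon monoxide from a pyrrole-2,3-dione to an imidoylketene.

Two bonds break, N6-C9 and C9-C10, and both belong to C9. Note for later: no two atoms that are unbonded on the left end up bonded to each other on the right. The left side is `COC(=O)[C:7]1=[C:3](c2ccoc2)[N:6](C)[C:9](=[O:8])[C:10]1=[O:4]`, one molecule built on a five-membered ring. The ring runs C7, C3, N6, C9, C10 and closes back on C7. C9 and C10 are adjacent carbonyl carbons: C9 carries O8 and is the amide carbonyl on N6, while C10 carries O4 and is a ketone carbonyl. The right side has two molecules. One is `[C-:9]#[O+:8]`, made of C9 and O8 alone, with a formal minus on carbon and a formal plus on oxygen. The other is `C/N=C(/C(=C=O)C(=O)OC)c1ccoc1`, an open chain holding all the remaining atoms.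

Now the bonds that get rewritten in the drawing. N6-C3 rises to a double bond, which is the imine of the product. C10-C7 rises to a double bond, and C10 ends as the central carbon of the ketene, doubly bonded to C7 and O4. C7-C3 drops to a single bond. C9-O8 rises to a triple bond. As for what sits at the reacting atoms: C3 bears a furan ring, N6 bears a methyl group, and C7 bears a methyl ester.

Each reaction energy is the difference between the separate, relaxed molecules of the two sides: what the product side has, less what the reactant side has; the geometries, the harmonic frequencies and the energies all come from one level, B3LYP-D3(BJ)/def2-SVP in the gas phase; throughout this class one molecule becomes two. This step's reaction energy is 42.8 kcal/mol in electronic energy and 37.7 kcal/mol with zero-point energy: a correction of -5.1 kcal/mol. The correction is a change in zero-point energy, the energy that every vibration keeps even at absolute zero: one molecule ends as two, so some vibrations have turned into free motion, and the product side holds less zero-point energy. Taking every class together, over 8,144 computed steps in which one molecule becomes two, none larger than 24 non-hydrogen atoms, the corrections centre on a median of -3.8 kcal/mol, with four in five between -5.0 kcal/mol and -2.4 kcal/mol; without a class to go by, the estimate is the electronic reaction energy less 3.8 kcal/mol, give or take 1.4 kcal/mol. The 226 steps counted for this class have their median correction at -4.8 kcal/mol, and four in five of the corrections lie between -5.1 kcal/mol and -4.6 kcal/mol; this step's own correction lies at the lower end of that range. The reaction energy with zero-point energy of a further step of this class is estimated by its electronic reaction energy less 4.8 kcal/mol, the margin being 0.3 kcal/mol, that range's farthest reach from its median; such a margin covers the correction alone and says nothing of how accurate either reaction energy is. For this step the count of molecules alone leads to 39.0 kcal/mol, the calculation to 37.7 kcal/mol: a gap of 1.3 kcal/mol, inside the count's margin of 1.4 kcal/mol. By the class's median, 42.8 kcal/mol less 4.8 kcal/mol, the estimate for this step is 38.0 kcal/mol: a gap of 0.3 kcal/mol to the computed 37.7 kcal/mol, inside the class's margin of 0.3 kcal/mol; on this step the class's rule is the closer of the two. B3LYP-D3(BJ)/def2-SVP puts this step's electronic reaction energy too high: on the same geometries ωB97M-V/def2-TZVP gives +30.9 kcal/mol.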